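Student: If you see only the drawn structures of this step, how high a barrier and what kind of transition state does a forecast arrive at, and what does the calculation say to each item?

Tutor: Let us begin where the forecaster began. On seeing the structures, the forecaster thought of an elimination at a single carbon. The reactant is `CC1COC1`, a ring of four atoms with one oxygen and a methyl group. In the labelled drawing, `CC1C[O:1][CH2:6]1`, the carbon C6 stands next to the ring oxygen O1 and carries the hydrogens H6a and H6b. As drawn, C6-H6a breaks, C6-H6b breaks and H6a-H6b forms. What remains is `C[C@@H]1[C-]=[O+]C1` beside `[H][H]`.

For the barrier, the forecaster reasoned that the oxygen lone pair would stabilise the divalent carbon of the product. It reasoned that the transition state should already have some of that character, so that the barrier would profit as well. Against this, the forecaster argued that the small ring would resist the angles that the new centre would like. The forecaster judged that trading two bonds from carbon to hydrogen for one bond between the hydrogens should cost a great deal of energy. Eliminations of this sort were, in the forecaster's view, among the most demanding closed-shell steps, and the barrier was guessed on that ground.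

For the geometry, the forecaster pictured an unsymmetrical departure. It thought that H6b would be the hydrogen already removed from carbon, while H6a was expected to remain partly bonded. The forecaster assumed that the new bond between the hydrogens would stand close to its final length. The forecaster concluded that the energy cost of the reaction should pull the transition state toward the products, so that it would be late.

Now the computed structure, starting with the new bond. The saddle point has H6a-H6b measuring 0.99 Å at the transition state, against H6a-H6b measuring 0.76 Å at the product end of the path. On this distance, the blind forecast of 0.98 Å for H6a-H6b at the transition state was 0.01 Å too short, which counts as a hit. Next come the two bonds from C6 to its hydrogens. In the reactant minimum the optimised structure has C6-H6b measuring 1.11 Å at the reactant end of the path and C6-H6a measuring 1.10 Å. At the saddle point the calculation finds C6-H6b measuring 1.25 Å at the transition state. The forecast of 1.45 Å for C6-H6b was 0.20 Å too long. Setting the two bonds side by side, C6-H6b at the transition state, 1.25 Å, is shorter than C6-H6a, 1.85 Å. So the guess that H6b, rather than H6a, would be the hydrogen already removed from carbon does not hold.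

How far have the bonds come at that point? A word on the measures is needed here: the bond orders are of Wiberg's kind, in the IAO basis and the charges are IAO charges, at B3LYP-D3(BJ)/def2-SVP. By these measures, H6a-H6b has made 36% of its change in bond order at the transition state, and C6-H6b has made 38% of its change in bond order. For the third bond, C6-H6a has made 47% of its change in bond order. Over the whole set, the three forming and breaking bonds have made 40% of their change in bond order on average. As for where the saddle point lies on the path, the blind forecast that the transition state would be late does not hold: the transition state is central.

That leaves the energies, and with them a convention: unless something else is named, an energy here is an electronic energy at M06-2X/def2-TZVP on geometries from B3LYP-D3(BJ)/def2-SVP in the gas phase, and a barrier is counted from the minimum at the reactant end of the path. Between the two ends of the path the calculation gives a reaction energy of 74.0 kcal/mol in electronic energy between the minima at the two ends of the path at M06-2X/def2-TZVP//B3LYP-D3(BJ)/def2-SVP in the gas phase. The climb itself comes out as a 93.6 kcal/mol barrier in electronic energy above the minimum at the reactant end of the path at M06-2X/def2-TZVP//B3LYP-D3(BJ)/def2-SVP in the gas phase. Concerning that height, the blind forecast of 83.0 kcal/mol for the barrier in electronic energy above the minimum at the reactant end of the path at M06-2X/def2-TZVP//B3LYP-D3(BJ)/def2-SVP in the gas phase was 10.6 kcal/mol too low.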